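`C=[C:2](O)[NH:9][CH:6](N)[NH2:8]`

On C2 of the reactant `C=[C:2](O)[NH:9][CH:6](N)[NH2:8]` sit a hydroxyl group and a methylene end joined by a double bond, and on C6 sit a hydrogen and two amino groups, one of them with N8 as its nitrogen. The whole step as drawn is `C=[C:2](O)[NH:9][CH:6](N)[NH2:8]>>[H]/[N:9]=[CH:6]/N.C=[C:2](O)[NH2:8]`. What changes in this step is this: a carbon-nitrogen bond forms, two carbon-nitrogen bonds break and a carbon-nitrogen single bond becomes a double bond; the class of this step holds steps that start from one molecule, taken from a public data set and computed anew, that share one pattern of such changes with it. The class takes in which changing bonds share an atom and leaves out all else in a structure; in size the members go up to 10 non-hydrogen atoms. N9 bears one hydrogen and bridges C2 and C6. C6 is bonded to three nitrogen atoms, while C2 holds one nitrogen and one oxygen. The reactant is acyclic, and the step splits this one molecule into two, `[H]/[N:9]=[CH:6]/N` and `C=[C:2]([NH2:8])O`. N8 is the atom that changes its carbon partner: C2-N8 forms and C6-N8 breaks. N9-C2 breaks as well, and C6-N9 rises to a double bond. At the saddle point the reacting atoms C2, N8, C6 and N9 form a ring of four atoms. In `[H]/[N:9]=[CH:6]/N` the new C6-N9 double bond links a carbon bearing one hydrogen and the unlabelled amino group to a nitrogen bearing one hydrogen. In `C=[C:2]([NH2:8])O` the new C2-N8 bond puts an amino group on C2, which also bears the hydroxyl group and the double bond to the methylene end. Geometries from B3LYP-D3(BJ)/def2-SVP; on them electronic energies in the gas phase, barriers from the minimum at the reactant end of the path. 72.2 kcal/mol at M06-2X/def2-TZVP, 70.3 kcal/mol at ωB97M-V/def2-TZVP: this step's barrier moves by -1.9 kcal/mol between the two. Among the 162 steps of its class computed alike the median move is -1.2 kcal/mol; between -1.9 kcal/mol and -0.5 kcal/mol lie eight of ten: this step lies at the lower edge of that span. For a next step of this class computed alike, add the class's median to its barrier at M06-2X/def2-TZVP and allow 0.7 kcal/mol either way for the barrier at ωB97M-V/def2-TZVP: the sum lay that near in eight of ten or more of the steps counted. If nothing is added, this step's barrier at M06-2X/def2-TZVP is 1.9 kcal/mol off the one at ωB97M-V/def2-TZVP; adding the median gives 71.0 kcal/mol and leaves 0.7 kcal/mol: within the allowance. This step is one of the 162 steps counted.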